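Which bonds have to be made and broken in `CCC[C@:2]1(C)[CH:8]=[CH:3][C:1]1=O>>CCC/[C:2](C)=[CH:8]/[CH:3]=[C:1]=O`? Read the labels with me. C1-C2 breaks, and that opens the ring. C1-C3 rises to a double bond, C8-C2 rises to a double bond, and C3-C8 drops to a single bond. Count the atoms of the drawn ring and you get four: C1, C3, C8 and C2.

The step drawn here, read from left to right, is an electrocyclic ring opening of a cyclobutenone to a vinylketene.

Now look at what sits on those atoms. C1 holds the carbonyl oxygen, and C3 and C8 each hold one hydrogen. C2 holds two carbon groups, a methyl group and a propyl chain, and it has no hydrogen. In the product, C1 has double bonds to both C3 and oxygen, while C2 keeps both of its groups.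

So what do you want to ask? How far has C1-C2 stretched at the saddle point? Have the other three bonds moved with it? Does charge gather on either end of the breaking bond? And how high is the climb?

Take the stretch. The optimised structure has a C1-C2 distance of 1.57 Å at the reactant end of the path and a C1-C2 distance of 2.10 Å at the transition state.

How far is that in terms of bonding? The charges are IAO charges and the bond orders are of Wiberg's kind, in the IAO basis, at B3LYP-D3(BJ)/def2-SVP. The saddle point shows C1-C2 with a bond order of 0.42 at the transition state, and C1-C2 stands at 57% of its change in bond order. What about the other three bonds? There you find C1-C3 with a bond order of 1.34, C8-C2 with a bond order of 1.30 and C3-C8 with a bond order of 1.43.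

Where does that put the saddle point on the path? The transition state is central, and along the path the bonds change in one stage.

What about charge? The calculation places 0.37 e on C1 at the reactant end of the path and 0.38 e on C1 at the transition state. At the other end of the breaking bond you have 0.00 e on C2 at the reactant end of the path and -0.04 e on C2 at the transition state.

Now the energy. Unless the sentence names something else, read every energy as free energy (low modes after Grimme, 1 M) at ωB97M-V/def2-TZVP on geometries from B3LYP-D3(BJ)/def2-SVP in the gas phase and every barrier as measured from the reactant at its lowest located minimum. The climb comes out as a 29.9 kcal/mol barrier in free energy (low modes after Grimme, 1 M) above the reactant at its lowest located minimum at ωB97M-V/def2-TZVP//B3LYP-D3(BJ)/def2-SVP in the gas phase.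

Where does the step end? It finishes with a reaction energy of -4.7 kcal/mol in free energy (low modes after Grimme, 1 M) between the reactant and the product, each at its lowest located minimum at ωB97M-V/def2-TZVP//B3LYP-D3(BJ)/def2-SVP in the gas phase.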